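In the reactant, `C[C:7](=O)[O:1]/[C:2](C)=[CH:8]\[C:6](C1OCCO1)=[O:9]`, O1 carries an acetyl group, whose carbon C7 bears a methyl group and a carbonyl oxygen. O1 is bonded to C2, which also bears a methyl group. C2 is double-bonded to C8, and C8 is joined to C6, which carries the carbonyl oxygen O9 and a dioxolane ring, attached through the carbon between the two ring oxygens. The two oxygens O1 and O9 are thus separated by the chain C2, C8, C6. Drawn as a whole, the step is `C[C:7](=O)[O:1]/[C:2](C)=[CH:8]\[C:6](C1OCCO1)=[O:9]>>C[C:7](=O)[O:9]/[C:6](C1OCCO1)=[CH:8]\[C:2](C)=[O:1]`. The step drawn here, read from left to right, is a 1,5-shift of an acyl group between the two oxygens of an enol ester of a 1,3-dicarbonyl compound.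

The drawn structures fix the bond changes. O9-C7 forms and O1-C7 breaks, while the acetyl group stays intact. C6-C8 rises to a double bond and C2-O1 rises to a double bond. O9-C6 drops to a single bond, and C8-C2 drops to a single bond. On the right-hand side, C2 with its methyl group is therefore a ketone carbon, and C6 bears the acetyl-carrying oxygen O9 along with the dioxolane ring.

The saddle point and the minima on both sides were optimised at B3LYP-D3(BJ)/def2-SVP, and each further level discussed below is a single point on those structures. Two questions are open. How high is the barrier to carrying C7 across from O1 to O9? And how far does that number differ from level to level on the same structures?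

Unless something else is named, an energy here is an electronic energy at B3LYP-D3(BJ)/def2-SVP in the gas phase, and a barrier is counted from the reactant at its lowest located minimum. For this acyl shift, the calculation gives a 12.9 kcal/mol barrier in electronic energy above the reactant at its lowest located minimum at B3LYP-D3(BJ)/def2-SVP in the gas phase. The two sides of the step are separated by a reaction energy of -2.1 kcal/mol in electronic energy between the separate, relaxed molecules of the two sides at B3LYP-D3(BJ)/def2-SVP in the gas phase.

The first single point keeps the basis set of the geometry's own level and exchanges the functional, and it yields a 15.2 kcal/mol barrier in electronic energy above the reactant at its lowest located minimum at ωB97X-D/def2-SVP//B3LYP-D3(BJ)/def2-SVP in the gas phase. For the two sides, the same single point has a reaction energy of -2.6 kcal/mol in electronic energy between the separate, relaxed molecules of the two sides at ωB97X-D/def2-SVP//B3LYP-D3(BJ)/def2-SVP in the gas phase. In electronic energy in the gas phase, the change from B3LYP-D3(BJ)/def2-SVP to ωB97X-D/def2-SVP//B3LYP-D3(BJ)/def2-SVP raises the barrier, counted from the reactant at its lowest located minimum, by 2.3 kcal/mol.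

The second single point retains this functional and exchanges the basis set, which yields a 14.9 kcal/mol barrier in electronic energy above the reactant at its lowest located minimum at ωB97X-D/6-311+G(d,p)//B3LYP-D3(BJ)/def2-SVP in the gas phase. Its figure for the two sides is a reaction energy of -2.2 kcal/mol in electronic energy between the separate, relaxed molecules of the two sides at ωB97X-D/6-311+G(d,p)//B3LYP-D3(BJ)/def2-SVP in the gas phase. In electronic energy in the gas phase, the change from B3LYP-D3(BJ)/def2-SVP to ωB97X-D/6-311+G(d,p)//B3LYP-D3(BJ)/def2-SVP raises the barrier, counted from the reactant at its lowest located minimum, by 2.0 kcal/mol.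

The third single point retains that basis set under another functional and yields a 16.7 kcal/mol barrier in electronic energy above the reactant at its lowest located minimum at M06-2X/6-311+G(d,p)//B3LYP-D3(BJ)/def2-SVP in the gas phase. For the two sides it has a reaction energy of -1.9 kcal/mol in electronic energy between the separate, relaxed molecules of the two sides at M06-2X/6-311+G(d,p)//B3LYP-D3(BJ)/def2-SVP in the gas phase. In electronic energy in the gas phase, the change from B3LYP-D3(BJ)/def2-SVP to M06-2X/6-311+G(d,p)//B3LYP-D3(BJ)/def2-SVP raises the barrier, counted from the reactant at its lowest located minimum, by 3.8 kcal/mol.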